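`c1cc(C2CC2)c[c:7]([N+:6]#[C-:1])c1`

Bonds C7-C1 and C7-N6 are the two at issue in `c1cc(C2CC2)c[c:7]([N+:6]#[C-:1])c1>>c1cc(C2CC2)c[c:7]([C:1]#[N:6])c1`. The step drawn here, read from left to right, is a rearrangement of an isocyanide to a nitrile.

What stands on the left? An aryl isocyanide: a six-membered benzene ring whose carbon C7 carries the isocyano group through its nitrogen, N6. That nitrogen bears a formal positive charge. The terminal carbon of the group, C1, is tied to N6 by a triple bond and bears a formal negative charge. A cyclopropyl group, a three-membered ring, stands meta to C7: one ring carbon lies between C7 and the carbon that bears it.

What stands on the right? An aryl nitrile, with a cyano group on C7. This group is bound to the ring through its carbon, C1, and N6 is its terminal atom, with no further substituent. Neither atom carries a formal charge.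

Which bond is new, and which is gone? C7-C1 forms, and C7-N6 breaks. Both belong to the one ring carbon, C7, which bears no hydrogen; its two ring neighbours bear one each.

Only the level of the energy changes: the geometries are those of B3LYP-D3(BJ)/def2-SVP; electronic energies in the gas phase are used throughout; by reaction energy is meant the difference between the reactant and the product, each at its lowest located minimum. This step's reaction energy reads -19.2 kcal/mol at B3LYP-D3(BJ)/def2-SVP and -19.7 kcal/mol at ωB97M-V/def2-TZVP; the shift is -0.5 kcal/mol. Over 192 counted steps of this class, the shift has a median of -0.5 kcal/mol, eight of ten from -0.6 kcal/mol to -0.3 kcal/mol; this step is among those counted and lies inside that span. As to a further step of the class, the reaction energy at ωB97M-V/def2-TZVP is estimated as the one at B3LYP-D3(BJ)/def2-SVP less 0.5 kcal/mol, allowing 0.2 kcal/mol (how far the span above reaches from its median); that margin is on the change of level alone. Worked on this step, -19.2 kcal/mol less 0.5 kcal/mol makes -19.7 kcal/mol: the value at ωB97M-V/def2-TZVP, to the tenth.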